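Let us start with what stands on the board. The reactant `C[C@@:6]1([CH:7]=O)C[C@H:3]1N` is a three-membered carbon ring. C6 carries a methyl group and the formyl group, whose carbon is C7. Its ring neighbour C3 carries the amino group and the hydrogen H3. The third ring atom is a plain methylene. On the product side we draw `C[C:6]1=[C:3](N)C1` and `[CH2:7]=O`. Reading one side against the other, C3-H3 breaks, C6-C7 breaks, and C7-H3 forms, which turns the formyl carbon into the carbon of the small carbonyl product. The ring bond C6-C3 rises to a double bond. The reacting atoms C3, C6, C7 and H3 close a ring of four atoms at the transition state.

What would one say from the drawing alone? The forecaster reasoned that a four-center hydrogen transfer joined to a carbon-carbon cleavage should be costly, and it reasoned that the unsaturated three-membered ring on the product side would add to the cost. The forecaster argued that the amino group on C3 would make the hydrogen easy to set moving, so that C3-H3 should change before C6-C7. The forecaster thought that the step would cost energy overall, so the transition state should be late. It expected one passage over one saddle, with no resting place on the way.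

Now we walk the path. Two conventions before any number goes on the board: bond orders are Wiberg bond orders in the IAO basis. And for the energies, unless something else is named, an energy here is an electronic energy at B3LYP-D3(BJ)/def2-SVP in the gas phase, and a barrier is counted from the minimum at the reactant end of the path.

We look at the start of the stretch and ask where H3 stands between its two carbons, and what the exocyclic bond is doing. The calculation gives that at 3% of the stretch of the path in which the bonds change the electronic energy at B3LYP-D3(BJ)/def2-SVP in the gas phase is 27.3 kcal/mol above the minimum at the reactant end of the path, with C7-H3 at 1.91 Å (bond order 0.04), C3-H3 at 1.12 Å (0.87), C6-C7 at 1.52 Å (0.95).

Next we ask how the two bonds to H3 move relative to each other. The calculation says that along the path C3-H3 and C7-H3 change together. On the sequence of the two breaking bonds: the blind forecast that C3-H3 would change before C6-C7 along the path holds: along the path C3-H3 changes before C6-C7.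

Where does the top of the climb lie? The calculation finds that the transition state lies at 38% of the stretch of the path in which the bonds change. On its position: the blind forecast that the transition state would be late does not hold: judged by how far the bond changes have come, the transition state is central.

How high is that top? The calculation gives a barrier of 73.7 kcal/mol in electronic energy above the minimum at the reactant end of the path at B3LYP-D3(BJ)/def2-SVP in the gas phase. A single point on the same geometry gives a barrier of 78.1 kcal/mol in electronic energy above the minimum at the reactant end of the path at ωB97M-V/def2-TZVP//B3LYP-D3(BJ)/def2-SVP in the gas phase. On the height: the blind forecast of 65.0 kcal/mol for the barrier in electronic energy above the minimum at the reactant end of the path at B3LYP-D3(BJ)/def2-SVP in the gas phase came out 8.7 kcal/mol too low.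

Is there any pause on the way across? On the shape of the path: the blind forecast that the path would run in one stage holds: the path has a single stage.

What remains is the far end, where we look at how the formyl carbon stands to the ring carbon it was bonded to, and at the hydrogen it has taken along. The calculation gives that at 100% of the stretch of the path in which the bonds change the electronic energy at B3LYP-D3(BJ)/def2-SVP in the gas phase is 53.2 kcal/mol above the minimum at the reactant end of the path, with C7-H3 at 1.12 Å (bond order 0.91), C3-H3 at 2.47 Å (0.00), C6-C7 at 2.26 Å (0.17).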